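`C[C:3]1=[CH:8][CH:2]=[C:10](c2ccccc2Cl)[CH2:5][S:6](=O)(=O)[CH2:1]1`

What exactly happens when this seven-membered ring gives up sulfur dioxide, and how high is the barrier?

Start with what sits around the sulfur: S6 bears two oxygens and is bonded to two methylene carbons, C1 and C5, in the reaction as drawn, `C[C:3]1=[CH:8][CH:2]=[C:10](c2ccccc2Cl)[CH2:5][S:6](=O)(=O)[CH2:1]1>>C[C:3](/[CH:8]=[CH:2]\[C:10](c1ccccc1Cl)=[CH2:5])=[CH2:1].O=[S:6]=O`. As drawn, from left to right, this step is a cheletropic loss of sulfur dioxide from a 2,7-dihydrothiepine 1,1-dioxide to a hexa-1,3,5-triene whose middle double bond is cis along the chain.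

Now walk the ring once. C1 is attached to C3, which carries a methyl group and is double-bonded to C8. C5 is attached to C10, which carries an ortho-chlorophenyl group and is double-bonded to C2. C8 and C2 each bear one hydrogen and are joined by a single bond, and this closes the ring of seven atoms: S6, C1, C3, C8, C2, C10 and C5.

Two bonds break, C5-S6 and C1-S6, and S6 departs with its two oxygens as sulfur dioxide. In the carbon chain, C5-C10 rises to a double bond, C3-C1 rises to a double bond and C2-C8 rises to a double bond, while C10-C2 drops to a single bond and C8-C3 drops to a single bond. In the new triene, C1 and C5 are the two terminal methylene carbons, C3 bears the methyl group beside C1, and C10 bears the aryl group beside C5.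

Gas phase, electronic energies, barriers from the reactant at its lowest located minimum; the geometries come from B3LYP-D3(BJ)/def2-SVP. From B3LYP/def2-SVP to B3LYP-D3(BJ)/def2-SVP this step's barrier goes from 20.2 kcal/mol to 20.1 kcal/mol: by -0.1 kcal/mol. In its class the 137 steps computed alike have a median move of +1.6 kcal/mol; eight of ten of those steps lie between +0.9 kcal/mol and +1.8 kcal/mol: this step lies under the lower end of that span. The barrier at B3LYP-D3(BJ)/def2-SVP of a next step computed alike is estimated by its barrier at B3LYP/def2-SVP with the class's median added, give or take 0.7 kcal/mol: no fewer than eight of ten counted steps lay within the allowance. With nothing added this step's barriers at B3LYP/def2-SVP and at B3LYP-D3(BJ)/def2-SVP lie 0.1 kcal/mol apart; the sum comes to 21.8 kcal/mol with the median, 1.7 kcal/mol away: outside the allowance; here the barrier at B3LYP/def2-SVP taken as it is lies nearer than the sum. This step belongs to the 137 steps counted. This step's barrier is better taken from ωB97M-V/def2-TZVP, which on the same geometries gives 37.8 kcal/mol.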